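What is the barrier of this step when computed two ways, and what do I allow for on a next step of its class?

Let us start with the structures as drawn, `N#Cc1cccc([C@@H:3]2[CH:2]=[CH:1][CH2:5][S@:6](=O)[O:4]2)c1>>N#Cc1cccc(/[CH:3]=[CH:2]/[CH:1]=[CH2:5])c1.O=[S:6]=[O:4]`, and with what is attached to the reacting atoms. The step drawn here, read from left to right, is a retro-hetero-Diels-Alder loss of sulfur dioxide from a sultine to a diene.

The sultine `N#Cc1cccc([C@@H:3]2[CH:2]=[CH:1][CH2:5][S@:6](=O)[O:4]2)c1` holds a ring of six atoms: C3, C2, C1, C5, S6 and O4, in that order around the ring. C3 carries one hydrogen and an aryl group, a benzene ring with a cyano group in the meta position. C3 is also bonded to the ring oxygen O4 on one side and to the alkene carbon C2 on the other. C2 and C1 each bear one hydrogen and are joined by the double bond of the ring. C5 is a methylene group, bonded to C1 and to sulfur. S6 bears O4, C5 and a doubly bonded oxygen outside the ring. C3 and S6 are both stereocentres as drawn.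

Two bonds break, C5-S6 and C3-O4, and that parts O4 and S6, with the outer oxygen on S6, from the four carbons. O4-S6 rises to a double bond, which gives sulfur dioxide, `O=[S:6]=[O:4]`, with two doubly bonded oxygens on S6. Along the carbon chain, C2-C3 rises to a double bond, C5-C1 rises to a double bond, and C1-C2 drops to a single bond. The chain is now the diene `[CH2:5]=[CH:1]/[CH:2]=[CH:3]/c1cccc(C#N)c1`: C3 bears its hydrogen and the aryl group, C5 is a terminal methylene, and the C2-C3 double bond is drawn trans. At the saddle point the reacting atoms form a ring of six atoms, with an endo shape.

The geometries come from B3LYP-D3(BJ)/def2-SVP; the barriers, electronic energies in the gas phase, count from the reactant at its lowest located minimum. This step's barrier reads 17.1 kcal/mol at B3LYP-D3(BJ)/def2-SVP and 11.8 kcal/mol at B3LYP-D3(BJ)/def2-TZVP, a move by -5.3 kcal/mol. Its class, 78 steps computed alike, has a median of -4.6 kcal/mol for that change, with eight of ten from -5.3 kcal/mol to -3.2 kcal/mol: this step lies at the lower edge of that span. What to allow for on a next step of this class computed alike: 1.4 kcal/mol around the barrier at B3LYP-D3(BJ)/def2-SVP with the class's median added, as in eight of ten or more of these steps. For this step too the sum came within the allowance: 12.5 kcal/mol, 0.7 kcal/mol from its barrier at B3LYP-D3(BJ)/def2-TZVP.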